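`CC(C)O[C@H](C)[CH:6]=[O+:9][BH3-:1]`

Start with the atoms that react, and tell me what you see. C6 carries one hydrogen and a double bond to O9, and O9 bears a positive formal charge. Next door to C6 stands a carbon with a methyl group and an isopropoxy group. O9 also holds B1, which bears a negative formal charge and three hydrogens, H1 among them. Here is the step as drawn: `CC(C)O[C@H](C)[CH:6]=[O+:9][BH3-:1]>>CC(C)O[C@H](C)[CH2:6][O:9][BH2:1]`. The step drawn here, read from left to right, is a hydride shift from boron to carbon in the Lewis adduct of a borane and a carbonyl compound.

What has to happen? H1-C6 forms and B1-H1 breaks. C6-O9 drops to a single bond, and the formal charges are gone on the right. Now the open questions. How high is the saddle point on the way there? Which number do you quote as the barrier, once several kinds of energy are on the table? And from which point do you count?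

We need a convention for this. Unless something else is named, an energy here is an electronic energy at ωB97M-V/def2-TZVP on geometries from B3LYP-D3(BJ)/def2-SVP in the gas phase, and a barrier is counted from the reactant at its lowest located minimum. Our starting number for this hydrogen transfer is a barrier in electronic energy above the reactant at its lowest located minimum at ωB97M-V/def2-TZVP//B3LYP-D3(BJ)/def2-SVP in the gas phase that comes to 13.5 kcal/mol.

Now walk through the kinds of energy. Zero-point energy is the vibrational energy that a molecule keeps even at absolute zero. Include it, and you arrive at a barrier in electronic energy with zero-point energy above the reactant at its lowest located minimum at ωB97M-V/def2-TZVP//B3LYP-D3(BJ)/def2-SVP in the gas phase that comes to 12.5 kcal/mol. What comes next? Enthalpy brings a barrier in enthalpy above the reactant at its lowest located minimum at ωB97M-V/def2-TZVP//B3LYP-D3(BJ)/def2-SVP in the gas phase that comes to 12.2 kcal/mol. Look at that shift on its own: going from electronic energy to enthalpy at B3LYP-D3(BJ)/def2-SVP in the gas phase lowers the barrier, counted from the reactant at its lowest located minimum, by 1.3 kcal/mol. Then you reach free energy, and the calculation has a barrier in free energy (harmonic, 1 atm) above the reactant at its lowest located minimum at ωB97M-V/def2-TZVP//B3LYP-D3(BJ)/def2-SVP in the gas phase that comes to 12.7 kcal/mol. What about the treatment of low modes? Here you get a barrier in free energy (low modes after Grimme, 1 atm) above the reactant at its lowest located minimum at ωB97M-V/def2-TZVP//B3LYP-D3(BJ)/def2-SVP in the gas phase that comes to 12.8 kcal/mol. And the standard state? The harmonic treatment offers a barrier in free energy (harmonic, 1 M) above the reactant at its lowest located minimum at ωB97M-V/def2-TZVP//B3LYP-D3(BJ)/def2-SVP in the gas phase that comes to 12.7 kcal/mol. With the low modes treated as before, you find a barrier in free energy (low modes after Grimme, 1 M) above the reactant at its lowest located minimum at ωB97M-V/def2-TZVP//B3LYP-D3(BJ)/def2-SVP in the gas phase that comes to 12.8 kcal/mol.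

Now for the starting point of the count. All of these numbers start from the reactant at its lowest located minimum. The reactant end of the path is a starting point of its own. Counted from there, the step has a barrier in electronic energy above the minimum at the reactant end of the path at ωB97M-V/def2-TZVP//B3LYP-D3(BJ)/def2-SVP in the gas phase that comes to 13.2 kcal/mol.

Where does the step lead? The path ends with a -39.2 kcal/mol reaction energy in electronic energy between the minima at the two ends of the path at ωB97M-V/def2-TZVP//B3LYP-D3(BJ)/def2-SVP in the gas phase. The calculation also has a -39.2 kcal/mol reaction energy in electronic energy between the minima at the two ends of the path at B3LYP-D3(BJ)/def2-SVP in the gas phase.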